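Start with the reactant, `C=[C:1](/[CH:6]=[N:9]\O)[CH:2](C)[CH3:8]`, and look at what you find around its reacting atoms. C1 carries a terminal methylene group through a double bond that the step leaves in place. Its neighbour C6 bears one hydrogen and belongs to an oxime group: a double bond runs from C6 to N9, and N9 bears a hydroxyl group. The remaining neighbour of C1 is C2, the central carbon of an isopropyl group. What does C2 hold? One hydrogen, a methyl group that plays no part in the step, and a second methyl carbon, C8, with the hydrogen named H8 among its three.

Now you can write out the whole step: `C=[C:1](/[CH:6]=[N:9]\O)[CH:2](C)[CH3:8]>>C[CH:2]=[CH2:8].C=[C:1]=[CH:6][NH:9]O`. Which steps count as its like?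

A class means here the same pattern of bonds that form, break or change their order, between the same elements; its members are steps of two public data sets, computed anew.

So what happens to these atoms? Two bonds break and one forms. H8 changes partners: C8-H8 breaks and N9-H8 forms. The other bond lost is C2-C1, the single bond that ties the isopropyl group to C1. And what does the ring look like at the saddle point? The reacting atoms form a ring of six atoms: H8, C8, C2, C1, C6 and N9. One molecule enters and two leave. C2-C8 rises to a double bond: one product is propene, with the other methyl group on C2. C1-C6 rises to a double bond: C1 now has a double bond on each side, and the second product is an allene. C6-N9 drops to a single bond, and N9 now bears C6, the former H8 and its hydroxyl group.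

The geometries come from B3LYP-D3(BJ)/def2-SVP; the barriers, electronic energies in the gas phase, count from the minimum at the reactant end of the path. 77.0 kcal/mol at M06-2X/def2-TZVP, 79.0 kcal/mol at ωB97M-V/def2-TZVP: this step's barrier moves by +2.0 kcal/mol between the two. Eight of ten of the 41 steps of its class computed alike show a move between +0.6 kcal/mol and +2.3 kcal/mol, with a median of +1.7 kcal/mol: this step lies inside that span. In eight of ten or more of these steps the class's median, added to the barrier at M06-2X/def2-TZVP, gave the barrier at ωB97M-V/def2-TZVP to within 1.1 kcal/mol: on a next step of the class computed alike allow for that much. On this step itself 77.0 kcal/mol with the median added gives 78.7 kcal/mol, 0.3 kcal/mol from the 79.0 kcal/mol at ωB97M-V/def2-TZVP: within that allowance; without the median added the miss is 2.0 kcal/mol; this step is one of the 41 steps counted.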